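`O=[N+]([O-])c1cccc(C[C:6]#[CH:3])c1.C[S:4][OH:1]`

Start with the drawing. The alkyne has two carbons that matter: C3 at the open end carries one hydrogen and nothing else, and C6 carries a methylene group, which links it to a benzene ring with a nitro group. On the other molecule, S4 carries a methyl group and O1, and O1 carries H1. Partner A is `[CH:3]#[C:6]Cc1cccc([N+](=O)[O-])c1`, which bears C3 and C6, and partner B is `C[S:4][OH:1]`, which bears O1, H1 and S4. The whole step as drawn: `O=[N+]([O-])c1cccc(C[C:6]#[CH:3])c1.C[S:4][OH:1]>>C[S@@:4](/[CH:3]=[CH:6]/Cc1cccc([N+](=O)[O-])c1)=[O:1]`. The step drawn here, read from left to right, is a syn addition of a sulfenic acid to an alkyne over five centres, giving the vinyl sulfoxide.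

Bookkeeping from the drawing: C3-S4 forms, C6-H1 forms, O1-H1 breaks. That makes two bonds formed and one broken, and C6-C3 is drawn triple on the left and double on the right, while S4-O1 goes from single to double. H1 has to travel from O1 to C6 while S4 attaches to C3. Open questions for later: do these changes come in one stage, or is there an intermediate on the way? How long are the three bonds at the saddle point? Which partner gives electrons? What does it cost to bend each partner into shape? How high is the barrier, and where does the step end?

On the shape of the path, along the path the bonds change in one stage. The optimised saddle point has lengths of 1.48 Å for C6-H1 and 2.33 Å for C3-S4 and 1.14 Å for O1-H1 at the transition state. For scale, the ends of the path have an O1-H1 distance of 0.98 Å at the reactant end of the path, a C6-H1 distance of 1.10 Å at the product end of the path and a C3-S4 distance of 1.81 Å.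

Now the bond orders. Note that bond orders are Wiberg bond orders in the IAO basis and charges are IAO charges, at B3LYP-D3(BJ)/def2-SVP. How far has each bond come? C6-H1 stands at 34% of its change in bond order at the transition state, C3-S4 stands at 48% of its change in bond order, and O1-H1 stands at 35% of its change in bond order. For the migrating hydrogen, O1-H1 and C6-H1 are about equally far along at the transition state, and along the path O1-H1 and C6-H1 change together. The alkyne unit shows a C6-C3 bond order of 2.35 at the transition state. Overall, the three forming and breaking bonds have made 39% of their change in bond order on average, and the saddle point is early.

Which partner gives electrons? Partner B has given up 0.20 e of charge at the transition state, and partner A has taken up 0.20 e of charge at the transition state. On the orbital side, the gap from the HOMO of partner B to the LUMO of partner A at B3LYP-D3(BJ)/def2-SVP, 3.6 eV, is smaller than the gap from the HOMO of partner A to the LUMO of partner B at B3LYP-D3(BJ)/def2-SVP, 7.4 eV.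

Energies next. Convention for these notes: the level is ωB97X-D/def2-TZVP//B3LYP-D3(BJ)/def2-SVP in the gas phase, the energies are given in electronic energy and a barrier is counted from the complex of the two partners, unless something else is named. What does the bending cost? The electronic distortion energy of partner A at B3LYP-D3(BJ)/def2-SVP in the gas phase, 19.2 kcal/mol, is larger than that of partner B, 16.8 kcal/mol. Set against that, the calculation finds an electronic interaction energy of -28.3 kcal/mol between the two distorted partners at the transition state at B3LYP-D3(BJ)/def2-SVP in the gas phase. How high is the step itself? It costs a 20.7 kcal/mol barrier above the complex of the two partners, in electronic energy at ωB97X-D/def2-TZVP//B3LYP-D3(BJ)/def2-SVP in the gas phase. And where does it end? The step closes with a reaction energy of -26.9 kcal/mol between the minima at the two ends of the path, in electronic energy at ωB97X-D/def2-TZVP//B3LYP-D3(BJ)/def2-SVP in the gas phase.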